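`COc1ccc(-c2n[nH:3][c:8]([NH:9][C:10](=[O:6])[C@@H:7](CCC[N:1]3CCCN(C(C)=O)CC3)[CH3:2])[cH:5]2)cc1`

Every bond stays put across this step: the methoxyphenyl group on the pyrazole, the amide joining pyrazole carbon C8 to carbonyl carbon C10, the branched carbon C7 with its methyl C2, and the chain running to N1 in the acetylated diazepane ring. Here it is: `COc1ccc(-c2n[nH:3][c:8]([NH:9][C:10](=[O:6])[C@@H:7](CCC[N:1]3CCCN(C(C)=O)CC3)[CH3:2])[cH:5]2)cc1` The moving part is C10-N9, the link between the carbonyl and the nitrogen on the pyrazole. What happens here is a rotation about the carbon-nitrogen bond of an N-aryl amide. Before any numbers came in, a blind forecast went down on paper, and then the calculation ran. A neural network potential, OrbMol v2, did the calculation.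

The forecaster took the start for the usual extended secondary amide, with C8 beside O6 and H3 on the ring nitrogen reaching over to O6, closing a hydrogen-bonded ring that holds ring and amide coplanar. Turning about the axis, it reasoned, breaks the nitrogen lone pair's donation into the carbonyl and loses the H3 contact as well. The aryl-type ring competes for that lone pair, so it judged the amide resonance weaker than in an alkyl amide, then added a little back for the lost hydrogen bond. It gave C7 and its methyl only slight crowding at the saddle point, and N1 folding back toward H9 only a modest effect. For the end it pictured the ring pushed against C7 and C2 and forced out of plane, with the hydrogen bond gone and the dipoles worse, and it placed the end above the start. At the saddle point it pictured the axis losing its partial double-bond character and stretching toward a plain single bond.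

Numbers mean electronic energy, gas phase, with barriers from the starting form, unless said otherwise. The calculation finds a climb of 14.7 kcal/mol in electronic energy to the saddle point, next to a free energy barrier of 14.5 kcal/mol (298 K, Grimme). Only one starting conformer was followed. The forecast of 18.0 kcal/mol for the barrier was 3.3 kcal/mol too high. The step ends 3.7 kcal/mol below its start in electronic energy, and counted in free energy, end minus start is -3.0 kcal/mol. The forecast of 5.5 kcal/mol for end minus start was 9.2 kcal/mol too high. The finish then sits behind a barrier of 18.4 kcal/mol in electronic energy for the way back.

Now the motion. At the outset C8 stands on the side of O6, and at the finish H9 does. The torsion angle O6-C10-N9-H9 goes from about 160° at the outset to 51° at the top and to about -5° at the finish, and the torsion angle O6-C10-N9-C8 goes from about 0° at the outset to -77° at the top and to about 180° at the finish. At the top C8 and H9 straddle the carbonyl plane and lean toward O6. At the outset C10-N9 is 1.38 Å, at the top 1.44 Å, at the finish 1.38 Å. The forecast of 1.44 Å for the axis at the saddle point met the computed value. At the top the total of the bond angles around N9 comes to about 335°; it is 358° at the outset and 360° at the finish, and C10-O6 goes from 1.21 Å at the outset to 1.20 Å at the top and to 1.21 Å at the finish. A second saddle point, with the pyramid at nitrogen inverted, was not sought. The contact H9···N1 is 2.3 Å at the outset, 2.4 Å at the top and 4.6 Å at the finish, and the distance H3···N1 moves from 3.8 Å through 5.0 Å at the top to 1.9 Å. The group joined through C8-N9 turns as well: at the top the twist about C8-N9 (zero when flat) comes to about 25°; it is about 30° at the outset and about 85° at the finish. C10-C7 turns as well on the way: the torsion angle N9-C10-C7-C2 is about 145° at the outset, -169° at the top and about -170° at the finish. The potential imitates ωB97M-V/def2-TZVPD.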